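`[CH2:4]=[CH:8][CH:2]=[CH2:5].c1ccc([C:9](c2ccccc2)=[S:1])cc1`

C4-C9 and C5-S1 are the two bonds to make in `[CH2:4]=[CH:8][CH:2]=[CH2:5].c1ccc([C:9](c2ccccc2)=[S:1])cc1>>c1ccc([C:9]2(c3ccccc3)[CH2:4][CH:8]=[CH:2][CH2:5][S:1]2)cc1`. The step drawn here, read from left to right, is a hetero-Diels-Alder reaction of a diene with a thiocarbonyl compound.

Left side first, two molecules. The diene `[CH2:4]=[CH:8][CH:2]=[CH2:5]` is butadiene, a chain of four carbons in the order C4, C8, C2, C5. C4 and C5 are its methylene ends, with two hydrogens each, and C8 and C2 are the inner carbons, with one hydrogen each. Its double bonds are C4-C8 and C2-C5, and the single bond C8-C2 links them. The other molecule, `[S:1]=[C:9](c1ccccc1)c1ccccc1`, is the thiocarbonyl compound: C9 carries two phenyl groups and is double-bonded to the sulfur atom S1, which has no other neighbour.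

Right side, one molecule: `[CH:2]1=[CH:8][CH2:4][C:9](c2ccccc2)(c2ccccc2)[S:1][CH2:5]1`, with a six-membered ring of five carbons and one sulfur. C4-C9 is a new bond, from one methylene end of the diene to the thiocarbonyl carbon. C5-S1 is a new bond, from the other methylene end to sulfur.

Note to self: on the drawing no atom leaves its partner, and what is lost is one bond out of each double bond. C9-S1 drops to a single bond. C4-C8 drops to a single bond, and so does C2-C5. C8-C2 rises to a double bond, the one double bond of the ring. C9 now has four neighbours: two phenyl groups, C4 and S1. S1 now has two neighbours, C9 and C5.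

Both levels are run on one set of geometries, from B3LYP-D3(BJ)/def2-SVP; the energies are electronic, in the gas phase; a reaction energy is the difference between the separate, relaxed molecules of the two sides. This step's reaction energy is -19.1 kcal/mol at B3LYP/def2-SVP and -31.6 kcal/mol at B3LYP-D3(BJ)/def2-SVP: a shift of -12.5 kcal/mol. Among the 160 steps counted for this class, the same change of level shifts the reaction energy by -11.5 kcal/mol in the median, by -14.2 kcal/mol to -7.9 kcal/mol in eight of ten; this step, one of those counted, lies inside that span. As to a further step of the class, its reaction energy at B3LYP/def2-SVP less 11.5 kcal/mol stands for the one at B3LYP-D3(BJ)/def2-SVP; 3.6 kcal/mol is the margin, as far as that span reaches from the median; that margin is on the change of level alone. This step by the rule: -19.1 kcal/mol less 11.5 kcal/mol comes to -30.6 kcal/mol; the value computed at B3LYP-D3(BJ)/def2-SVP is -31.6 kcal/mol; the two values lie 1.0 kcal/mol apart, inside the margin; taken over unchanged, the value at B3LYP/def2-SVP would lie 12.5 kcal/mol from the one at B3LYP-D3(BJ)/def2-SVP.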